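`C=[C:5]([O:3]C)[C:2](N)=[C:8]=[O:1]`

An amino group and the ketene carbon C8 stand on C2, and a methoxy group, bound through O3, and a methylene end stand on C5, in the step `C=[C:5]([O:3]C)[C:2](N)=[C:8]=[O:1]>>C=[C:5]=[C:2](N)[C:8](=[O:1])[O:3]C`. In this step, as in every member of its class, a carbon-oxygen bond forms, a carbon-oxygen bond breaks, a carbon-carbon single bond becomes a double bond and a carbon-carbon double bond becomes a single bond; the members are steps that start from one molecule, all from two public data sets and recomputed here. The class takes in which changing bonds share an atom and leaves out all else in a structure; in size the members go up to 10 non-hydrogen atoms. The reactant is one open-chain molecule: a ketene, with C8 doubly bonded to C2 and to O1, joined through the C5-C2 single bond to the enol ether carbon C5. C8 bears nothing beyond C2 and O1, O1 is terminal, and O3 bears a methyl group besides C5. The step carries the methoxy group from C5 to C8: C5-O3 breaks and O3-C8 forms. C2-C8 drops to a single bond, and C5-C2 rises to a double bond. At the saddle point, C5, O3, C8 and C2 make up a ring of four atoms, and O1 lies outside it. New in the product are a methyl ester at C8, with O3 on it beside O1, and an allene in which C5 is the central carbon, doubly bonded to C2 and to the methylene carbon; C2 bears the amino group and the ester carbon. Geometries from B3LYP-D3(BJ)/def2-SVP; on them electronic energies in the gas phase, barriers from the minimum at the reactant end of the path. From M06-2X/def2-TZVP to ωB97M-V/def2-TZVP this step's barrier goes from 40.8 kcal/mol to 37.9 kcal/mol: by -2.9 kcal/mol. The 302 steps of its class computed alike show -3.6 kcal/mol in the median for that change, eight of ten between -4.7 kcal/mol and -2.9 kcal/mol: this step lies at the upper edge of that span. For a next step of this class computed alike, add the class's median to its barrier at M06-2X/def2-TZVP and allow 1.1 kcal/mol either way for the barrier at ωB97M-V/def2-TZVP: of the steps counted, eight of ten or more bear that out. If nothing is added, this step's barrier at M06-2X/def2-TZVP is 2.9 kcal/mol off the one at ωB97M-V/def2-TZVP; adding the median gives 37.2 kcal/mol and leaves 0.7 kcal/mol: within the allowance. The 302 steps counted include this step.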